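I start with what is drawn. The reactant is `N[c:5]1[c:4](N)[cH:6][nH][cH:8]1`, a five-membered ring with one ring nitrogen that bears a hydrogen. C4 and C5 each carry an amino group. C6 and C8 each carry one hydrogen, and both are bonded to the ring nitrogen. The product is `N[C:5]1=[C:4](N)[CH:6]2N[CH:8]12`. What must happen? C8-C6 forms, across the ring. That new bond cuts the ring into two fused rings. One is a three-membered ring, made of the nitrogen and its two carbon neighbours. The other is a four-membered ring of carbons, and it keeps the two amino groups on its double bond. As drawn, no bond breaks.

Now the expectations, taken from a forecaster who saw only the structures. The forecaster reasoned that the step gives up the delocalised six-electron system of the ring. It reasoned that only a single carbon-carbon bond in a bicyclic skeleton comes back in return. The amino groups were thought to ease the cost somewhat, but the forecaster judged that they would leave the main penalty untouched. So the barrier should exceed what ordinary pericyclic steps need. The forecaster argued that the product would stand above the reactant in energy, so the transition state should look like the product and come late. It pictured one continuous closure, and it expected no intermediate on the way.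

I commit to that picture and walk the path. I need conventions before any number. On energies: the level is B3LYP-D3(BJ)/def2-SVP in the gas phase and the energies are given in electronic energy, unless something else is named; a barrier is counted from the minimum at the reactant end of the path. On bonds: bond orders are Wiberg bond orders in the IAO basis.

I look at the carbon pair beside the nitrogen, near the reactant end of the stretch. There, at 5% of the stretch of the path in which the bonds change the electronic energy at B3LYP-D3(BJ)/def2-SVP in the gas phase is 95.5 kcal/mol above the minimum at the reactant end of the path, with C8-C6 at 2.12 Å (bond order 0.25).

Where is the top? The path's own summit amounts to a barrier of 98.3 kcal/mol in electronic energy above the minimum at the reactant end of the path at B3LYP-D3(BJ)/def2-SVP in the gas phase. A single-point check on the same geometry yields a barrier of 96.3 kcal/mol in electronic energy above the minimum at the reactant end of the path at ωB97M-V/def2-TZVP//B3LYP-D3(BJ)/def2-SVP in the gas phase. On the height of the climb, the blind forecast of 65.0 kcal/mol for the barrier in electronic energy above the minimum at the reactant end of the path at B3LYP-D3(BJ)/def2-SVP in the gas phase lies 33.3 kcal/mol under the calculated value.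

Next I ask where that summit lies among the bond changes. The transition state comes at 26% of the stretch of the path in which the bonds change. As for its position, the blind forecast that the transition state would be late does not hold: judged by how far the bond changes have come, the transition state is central.

I go on to the product end and look at the same carbon pair again. In the calculation, at 95% of the stretch of the path in which the bonds change the electronic energy at B3LYP-D3(BJ)/def2-SVP in the gas phase is 77.7 kcal/mol above the minimum at the reactant end of the path, with C8-C6 at 1.59 Å (bond order 0.91).

One question is left, the shape of the whole path. The blind forecast that the path would run in one stage holds: the path runs in one stage.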